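`N#CC[C:4]1=[CH:3][C@@H:7](c2ccccc2)[N:6]=[N:9][CH2:5]1>>N#CC[C:4](/[CH:3]=[CH:7]/c1ccccc1)=[CH2:5].[N:6]#[N:9]`

`O=C[C:4]1=[CH:3][C@H:7](c2ccccc2)[N:6]=[N:9][CH2:5]1>>O=C[C:4](/[CH:3]=[CH:7]/c1ccccc1)=[CH2:5].[N:6]#[N:9]`

Each of the two reactions drawn here, read from left to right, is a retro-Diels-Alder loss of dinitrogen from a 3,6-dihydropyridazine to a diene.

Apart from the configuration drawn at C7, which is arbitrary because enantiomers have the same barrier, the single change between the two structures is the group on C4: a cyanomethyl group in the cyanomethyl member, a formyl group in the formyl member. In the cyanomethyl member a methylene carbon links C4 to the cyano group; in the formyl member the carbonyl carbon of the formyl group is bonded to C4 directly. Each reactant is a six-membered ring of four carbon atoms and two nitrogen atoms. Going round the ring, C4 is double-bonded to C3, C3 is bonded to C7, C7 carries a phenyl group and one hydrogen and is bonded to N6, N6 is double-bonded to N9, N9 is bonded to the methylene carbon C5, and C5 is bonded back to C4. In both reactions two bonds break, C7-N6 and C5-N9. N9-N6 rises to a triple bond, C7-C3 and C4-C5 each rise to a double bond, and C3-C4 drops to a single bond. The varied group therefore stands on a ring atom that is at neither end of a breaking bond: C4 is next to C5, which loses its bond to N9, and two bonds from C7, which loses its bond to N6. The carbon product of each member is an open-chain diene with C5 as its terminal methylene carbon, the phenyl group on C7 and the varied group on C4. The other product is dinitrogen, made of N6 and N9.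

The energies in both media rest on the geometries optimised in the gas phase; the kind of energy and the level stay the same throughout: electronic energy, at B3LYP-D3(BJ)/def2-SVP; both members' barriers are counted from the reactant at its lowest located minimum; which barrier is the lower is said only for gaps over 1.0 kcal/mol.

In the gas phase the calculation gives 7.5 kcal/mol for the cyanomethyl member and 4.4 kcal/mol for the formyl member; between the two lies a gap of 3.1 kcal/mol, the formyl member being the lower.

The cyanomethyl member's barrier stands at 7.9 kcal/mol and the formyl member's at 5.0 kcal/mol in a conductor-like polarizable continuum model of acetonitrile, a gap of 2.9 kcal/mol with the formyl member as the lower.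

The barriers move by +0.4 kcal/mol for the cyanomethyl member and by +0.6 kcal/mol for the formyl member between the gas phase and the conductor-like model of acetonitrile; with its sign, as the formyl member's barrier less the cyanomethyl member's, the gap reads -3.1 kcal/mol and then -2.9 kcal/mol: a move of 0.2 kcal/mol.

For the 315 pairs counted in this class, which 253 reactions make up, by size, the median move is 1.9 kcal/mol for a barrier and 0.4 kcal/mol for a gap, and eight gaps of ten move by 0.8 kcal/mol or less; where the gap is called in the gas phase, in 144 pairs, the order holds in the conductor-like model of acetonitrile in 124, turns in 1 and is too close to call in 19; this pair is among those counted.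

With a further pair of the class in view, the estimate of the gap in the conductor-like model of acetonitrile is the gap in the gas phase, to within 0.8 kcal/mol in eight cases of ten; a single barrier is another matter: its median move, 1.9 kcal/mol, is at least twice the gap's, 0.4 kcal/mol; these numbers are on the change of medium alone, not on how true the continuum model is.

This pair's own move of the gap, 0.2 kcal/mol, lies within the 0.8 kcal/mol that covers eight cases of ten; and the order stands: the lower barrier is the formyl member's in the gas phase and in the conductor-like model of acetonitrile.

How often such an estimate holds was counted on some computed cases of the class; for further cases it may hold less often.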